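In `C[C:6]#[N+:7][CH2-:4].C[C:8]#[C:9]C1CCC1>>C[C:6]1=[N:7][CH2:4][C:9](C2CCC2)=[C:8]1C` two bonds have to be made, C6-C8 and C4-C9, and no two bonded atoms come apart. Which atoms have to meet? C4 is the methylene end of `[CH2-:4][N+:7]#[C:6]C`, and N7 joins it to C6, which carries a methyl group. In `C[C:8]#[C:9]C1CCC1`, C8 carries a methyl group and C9 the cyclobutyl group. C4 has to reach C9, and C6 has to reach C8. The bonds C6-N7 and C8-C9 are drawn as triple bonds in the reactants and as double bonds in `CC1=NCC(C2CCC2)=C1C`. The product has a five-membered ring with one nitrogen in it. As drawn, from left to right, this step is a 1,3-dipolar cycloaddition of a nitrile ylide to an alkyne.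

That much can be read from the drawing. What has to be known beyond it? How high is the saddle point, and what number does each level of theory give for it? What reaction energy does each level give? The structures themselves come from one source: the saddle point and the minima on both sides were optimised at B3LYP-D3(BJ)/def2-SVP, and each other level is a single point on those geometries.

The level is B3LYP-D3(BJ)/def2-SVP in the gas phase, the energies are given in electronic energy and a barrier is counted from the separated molecules, unless something else is named. The figure to start from is a barrier of 8.2 kcal/mol above the separated molecules, in electronic energy at B3LYP-D3(BJ)/def2-SVP in the gas phase. What does the other basis set give? That single point comes to a barrier of 6.6 kcal/mol above the separated molecules, in electronic energy at B3LYP-D3(BJ)/6-31G(d)//B3LYP-D3(BJ)/def2-SVP in the gas phase. And with another functional and another basis set in one step? The next single point brings a barrier of 10.2 kcal/mol above the separated molecules, in electronic energy at M06-2X/6-311+G(d,p)//B3LYP-D3(BJ)/def2-SVP in the gas phase. The remaining level has a barrier of 11.0 kcal/mol above the separated molecules, in electronic energy at ωB97X-D/6-311+G(d,p)//B3LYP-D3(BJ)/def2-SVP in the gas phase.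

Now the reaction energies, in the same order of levels. The calculation starts from a reaction energy of -90.8 kcal/mol between the separate, relaxed molecules of the two sides, in electronic energy at B3LYP-D3(BJ)/def2-SVP in the gas phase. Next stands a reaction energy of -94.7 kcal/mol between the separate, relaxed molecules of the two sides, in electronic energy at B3LYP-D3(BJ)/6-31G(d)//B3LYP-D3(BJ)/def2-SVP in the gas phase. The third entry is a reaction energy of -91.4 kcal/mol between the separate, relaxed molecules of the two sides, in electronic energy at M06-2X/6-311+G(d,p)//B3LYP-D3(BJ)/def2-SVP in the gas phase. The remaining level brings a reaction energy of -95.9 kcal/mol between the separate, relaxed molecules of the two sides, in electronic energy at ωB97X-D/6-311+G(d,p)//B3LYP-D3(BJ)/def2-SVP in the gas phase.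

A careful reader still has to ask what separates each barrier from the one at the geometry's own level, and in which direction. Set against B3LYP-D3(BJ)/def2-SVP, B3LYP-D3(BJ)/6-31G(d)//B3LYP-D3(BJ)/def2-SVP lowers the barrier, counted from the separated molecules, by 1.6 kcal/mol; both barriers are in electronic energy in the gas phase. For the next single point, set against B3LYP-D3(BJ)/def2-SVP, M06-2X/6-311+G(d,p)//B3LYP-D3(BJ)/def2-SVP raises the barrier, counted from the separated molecules, by 2.0 kcal/mol; both barriers are in electronic energy in the gas phase. And for the remaining one, set against B3LYP-D3(BJ)/def2-SVP, ωB97X-D/6-311+G(d,p)//B3LYP-D3(BJ)/def2-SVP raises the barrier, counted from the separated molecules, by 2.8 kcal/mol; both barriers are in electronic energy in the gas phase.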